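A first look takes in the reaction as drawn: `C[C:6](C)=[CH:7][N:5](O)[CH:3](C)[CH3:9]>>C[CH:3]=[CH2:9].C[CH:6](C)/[CH:7]=[N:5]/O`. The forecaster thought of a retro-ene fragmentation through a cyclic transition state. The drawing fixes the atoms that matter. H9 stands on the methyl carbon C9, C9 is joined to C3, C3 to N5, N5 to C7, and C7 carries a double bond to C6, which bears two methyl groups. N5 also bears a hydroxyl group, and C3 bears another methyl group. Counting H9, C9, C3, N5, C7 and C6 gives a ring of six atoms. One reactant gives two products, and no partner molecule is involved. Reading from left to right, C6-H9 forms, C9-H9 breaks and C3-N5 breaks. C3-C9 rises to a double bond, N5-C7 rises to a double bond, and C6-C7 drops to a single bond. The fragments are `C=CC` and `CC(C)/C=N/O`.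

The forecaster reasoned that the lone pair on N5 would spread into the double bond and load electron density onto C6. It reasoned that C6 would then be a good acceptor for the hydrogen. The forecaster judged C3-N5 a plain single bond that was not especially weak. It concluded that the barrier should reflect the cost of cleaving that bond. The forecaster reasoned that one carbon-hydrogen bond would be traded for another while a single bond was given up for a pi bond. It expected the step to cost energy overall, and it expected the transition state to lie close to the midpoint. The forecaster pictured a balanced transfer of H9 between C9 and C6, with the forming bond a little shorter than the breaking one. The forecaster guessed a figure for the barrier and one for each of those two lengths.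

The optimised saddle point has a single imaginary frequency of 674i cm-1, and the path runs in one stage. How far has the hydrogen travelled at that point? On the C9 side, the optimised structures have C9-H9 at 1.10 Å at the reactant end of the path and C9-H9 at 1.25 Å at the transition state. The forecast of 1.40 Å for C9-H9 is 0.15 Å longer than the calculated value. The receiving carbon C6 ends the path with C6-H9 at 1.11 Å at the product end of the path, and the saddle point has C6-H9 at 1.56 Å at the transition state. The forecast of 1.36 Å for C6-H9 is 0.20 Å shorter than the calculated value. Set side by side, C9-H9 at the transition state, 1.25 Å, is shorter than C6-H9, 1.56 Å. Where does the carbon-nitrogen bond stand? The path takes it through C3-N5 at 1.48 Å at the reactant end of the path and C3-N5 at 2.36 Å at the transition state.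

Lengths are one measure, and the electron distribution of the same structures is another. The charges are IAO charges and the bond orders are of Wiberg's kind, in the IAO basis, at B3LYP-D3(BJ)/def2-SVP. The two bonds to the migrating atom carry a C6-H9 bond order of 0.29 at the transition state and a C9-H9 bond order of 0.61, and the carbon-nitrogen bond carries a C3-N5 bond order of 0.31. The remaining three bonds of the ring carry a C3-C9 bond order of 1.34, an N5-C7 bond order of 1.50 and a C6-C7 bond order of 1.35. The atoms can be read in pairs, each reactant value beside its saddle-point value. The migrating atom has a charge of 0.13 e on H9 at the reactant end of the path and a charge of 0.16 e on H9 at the transition state. The nitrogen has a charge of -0.10 e on N5 at the reactant end of the path and a charge of -0.16 e on N5 at the transition state.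

The imaginary mode offers a further view of the three bonds: of the stretching of the three forming and breaking bonds in the imaginary mode, C6-H9 makes up 59%, while of the stretching of the three forming and breaking bonds in the imaginary mode, C3-N5 makes up 4%. How far has each of them come? Bond by bond, C6-H9 stands at 31% of its change in bond order at the transition state, C9-H9 stands at 37% of its change in bond order and C3-N5 stands at 68% of its change in bond order. At the transition state, C6-H9 is less advanced than C3-N5, and C3-N5 is further along than C9-H9 at the transition state. On average the three forming and breaking bonds stand at 45% of their change in bond order at the transition state. The blind forecast that the transition state would be central holds: this is a central transition state.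

What remains is the energy of the step. What follows is electronic energy at M06-2X/def2-TZVP on geometries from B3LYP-D3(BJ)/def2-SVP in the gas phase wherever nothing else is named, with each barrier counted from the minimum at the reactant end of the path. Across the whole step lies a reaction energy in electronic energy between the minima at the two ends of the path at M06-2X/def2-TZVP//B3LYP-D3(BJ)/def2-SVP in the gas phase that comes to 10.1 kcal/mol. The climb to the saddle point comes out as a 54.2 kcal/mol barrier in electronic energy above the minimum at the reactant end of the path at M06-2X/def2-TZVP//B3LYP-D3(BJ)/def2-SVP in the gas phase. The blind forecast of 37.0 kcal/mol for the barrier in electronic energy above the minimum at the reactant end of the path at M06-2X/def2-TZVP//B3LYP-D3(BJ)/def2-SVP in the gas phase lies 17.2 kcal/mol under the calculated value.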